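What does `O=[N+]([O-])/[CH:4]=[CH:8]/[CH:1]=[CH2:2].N#C[C:7](C#N)=[CH2:6]>>N#C[C:7]1(C#N)[CH2:2][CH:1]=[CH:8][C@@H:4]([N+](=O)[O-])[CH2:6]1` look like on its way from left to right, and how close does a forecast made from the structures alone come to it?

The forecaster thought at once that both molecules were electron-poor. It reasoned that the nitro group would draw density toward itself, and that the two cyano groups would do the same in the other molecule. Before we follow that thought any further, let us name what we are looking at.

As drawn, from left to right, this step is a Diels-Alder reaction.

Partner A is `[CH2:2]=[CH:1]/[CH:8]=[CH:4]/[N+](=O)[O-]`, which bears C1, C2, C4 and C8, and partner B is `[CH2:6]=[C:7](C#N)C#N`, which bears C6 and C7.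

Now read the drawing with me, atom by atom. In partner A the nitro group stands on C4, and the chain links C4 to C8, C8 to C1 and C1 to C2, with C2 as a methylene end. In partner B, C7 carries both cyano groups and C6 is the methylene end. Two bonds form, C2-C7 and C4-C6, and they close a ring of six atoms in the product. C1-C8 rises to a double bond. C2-C1, C8-C4 and C7-C6 each drop to a single bond. Keep these labels in mind, for every later number is tied to them.

Back to the forecaster, then. It reasoned that the usual polarisation between the two molecules would be weak. The forecaster concluded that the orbital match should be mediocre, and that the barrier should be higher than for a simple diene with a mildly activated alkene.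

Next came the two new bonds. The forecaster thought that partner B would set how uneven they were. It reasoned that negative charge would build up at C7, and that the bond to C7 should be the less developed one. It also argued that C6 would be the electrophilic end and would bond readily to C4, even with the nitro group there. The forecaster judged that C2 would be the less nucleophilic site, so the bond forming there should lag. It therefore expected C4-C6 to be fairly well advanced and C2-C7 to be long.

Last came the look of the whole structure. The forecaster pictured both new bonds as still long and the diene as only partly flattened. It concluded that the transition state would sit in the middle of the path, neither early nor late.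

Now we can turn to the calculation, and two conventions come along with it. The level is ωB97M-V/def2-TZVP//B3LYP-D3(BJ)/def2-SVP in the gas phase, the energies are given in electronic energy and a barrier is counted from the separated molecules, unless something else is named. Charges are IAO charges and bond orders are Wiberg bond orders in the IAO basis, at B3LYP-D3(BJ)/def2-SVP.

Begin with the frontier orbitals of the two separate molecules. Partner A has the HOMO of partner A at -7.6 eV at B3LYP-D3(BJ)/def2-SVP and the LUMO of partner A at -2.9 eV at B3LYP-D3(BJ)/def2-SVP. Partner B has the HOMO of partner B at -8.6 eV at B3LYP-D3(BJ)/def2-SVP and the LUMO of partner B at -3.0 eV at B3LYP-D3(BJ)/def2-SVP. The gap from the HOMO of partner B to the LUMO of partner A at B3LYP-D3(BJ)/def2-SVP, 5.7 eV, is larger than the gap from the HOMO of partner A to the LUMO of partner B at B3LYP-D3(BJ)/def2-SVP, 4.6 eV.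

The climb itself can be split into what each molecule pays to reach its shape at the saddle point and what the two then receive from each other. The 18.9 kcal/mol of electronic energy to distort partner A, the 10.3 kcal/mol of electronic energy to distort partner B and the electronic interaction energy of -18.7 kcal/mol between them add up to the barrier of 10.5 kcal/mol in electronic energy above the separated molecules at B3LYP-D3(BJ)/def2-SVP in the gas phase. Between the two molecules, the electronic distortion energy of partner B at B3LYP-D3(BJ)/def2-SVP in the gas phase, 10.3 kcal/mol, is smaller than that of partner A, 18.9 kcal/mol.

Now to the barrier itself. The climb comes out as a barrier of 16.9 kcal/mol at ωB97M-V/def2-TZVP//B3LYP-D3(BJ)/def2-SVP in the gas phase, in electronic energy, above the separated molecules; the blind forecast of 22.0 kcal/mol for the barrier in electronic energy above the separated molecules at ωB97M-V/def2-TZVP//B3LYP-D3(BJ)/def2-SVP in the gas phase turned out 5.1 kcal/mol too high. Over the whole step, from one side of the drawing to the other, the calculation has a -44.8 kcal/mol reaction energy at ωB97M-V/def2-TZVP//B3LYP-D3(BJ)/def2-SVP in the gas phase, in electronic energy, between the separate, relaxed molecules of the two sides.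

Let us look at the saddle point next, where the reacting atoms form a ring of six atoms. The optimised structure has C2-C7 measuring 2.55 Å at the transition state. The forecast of 2.50 Å for C2-C7 turned out 0.05 Å too short, which counts as a hit. At the other new bond, the structure shows C4-C6 measuring 2.02 Å. The forecast of 2.15 Å for C4-C6 turned out 0.13 Å too long, which counts as a hit. For scale, the finished ring has C2-C7 measuring 1.56 Å at the product end of the path and C4-C6 measuring 1.52 Å.

How far have the bonds come by then? The two new bonds stand at a C2-C7 bond order of 0.22 at the transition state and a C4-C6 bond order of 0.48. Inside partner A the structure carries a C1-C8 bond order of 1.37, a C2-C1 bond order of 1.57 and a C8-C4 bond order of 1.37. Inside partner B it carries a C7-C6 bond order of 1.36. Charge has moved as well: partner A has given up 0.17 e of charge at the transition state, and partner B has taken up 0.17 e of charge at the transition state.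

Finally, follow the path as a whole. Along the path the bonds change in one stage, and along the path C4-C6 changes before C2-C7. The structure has a synchronicity of 0.65 at the transition state. C2-C7 has made 23% of its change in bond order at the transition state, and C4-C6 has made 48% of its change in bond order. The two forming bonds have made 35% of their change in bond order on average. The blind forecast that the transition state would be central does not hold: this is an early transition state.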